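The starting material `N=C1OCCO1` is a five-membered ring: two ring oxygens flank a carbon that carries an exocyclic imine group, and two methylene carbons close the ring. With its reacting atoms marked it reads `N=C1OC[CH2:3][O:4]1`. C3 is one of those methylene carbons. It holds the hydrogens H3a and H3b, and its ring neighbours are the oxygen O4 and the other methylene carbon.

The products are `[H][H]` and `[H]/N=C1\OC[C-:3]=[O+:4]1`, so both hydrogens leave from the same carbon. C3-H3a breaks, C3-H3b breaks, and H3a-H3b forms as a new bond. As drawn, C3 is left with a formal negative charge and O4 with a formal positive charge, and O4-C3 gains double-bond character. At the saddle point C3, H3a and H3b make up a three-membered ring of reacting atoms, while O4 stands outside that ring. The imine group and the second ring oxygen keep their drawn bonds.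

Two questions are open for a chemist who wants to use such a result. How high is the climb to this saddle point? And how does the answer depend on the level that is named beside it?

One convention comes before any figure: energies are given in electronic energy at B3LYP-D3(BJ)/def2-SVP in the gas phase, unless something else is named, and a barrier is counted from the minimum at the reactant end of the path. The saddle point and the minima on both sides were optimised at this level, and every other level named below is a single point on those structures.

For the climb itself, with the saddle point and the minima on both sides kept as optimised at B3LYP-D3(BJ)/def2-SVP, the barrier in electronic energy above the minimum at the reactant end of the path in the gas phase comes to 89.0 kcal/mol at B3LYP-D3(BJ)/def2-SVP, 89.6 kcal/mol at B3LYP/def2-SVP, 94.7 kcal/mol at M06-2X/def2-TZVP and 92.1 kcal/mol at ωB97M-V/def2-TZVP. The energy of the whole step at the level of the optimisation appears as a reaction energy of 77.3 kcal/mol in electronic energy between the minima at the two ends of the path at B3LYP-D3(BJ)/def2-SVP in the gas phase.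

Now the other levels one by one, starting with the sibling that keeps the basis set. Here, in electronic energy in the gas phase, the change from B3LYP-D3(BJ)/def2-SVP to B3LYP/def2-SVP//B3LYP-D3(BJ)/def2-SVP moves the barrier, counted from the minimum at the reactant end of the path, by 0.7 kcal/mol, which counts as about the same. The step as a whole shows a reaction energy of 76.9 kcal/mol in electronic energy between the minima at the two ends of the path at B3LYP/def2-SVP//B3LYP-D3(BJ)/def2-SVP in the gas phase.

Next come the two levels with the other basis set. For one of them, in electronic energy in the gas phase, the change from B3LYP-D3(BJ)/def2-SVP to M06-2X/def2-TZVP//B3LYP-D3(BJ)/def2-SVP raises the barrier, counted from the minimum at the reactant end of the path, by 5.8 kcal/mol. Its single points yield a reaction energy of 76.8 kcal/mol in electronic energy between the minima at the two ends of the path at M06-2X/def2-TZVP//B3LYP-D3(BJ)/def2-SVP in the gas phase.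

For the remaining level, in electronic energy in the gas phase, the change from B3LYP-D3(BJ)/def2-SVP to ωB97M-V/def2-TZVP//B3LYP-D3(BJ)/def2-SVP raises the barrier, counted from the minimum at the reactant end of the path, by 3.2 kcal/mol. The loss of the two hydrogens then comes with a reaction energy of 75.2 kcal/mol in electronic energy between the minima at the two ends of the path at ωB97M-V/def2-TZVP//B3LYP-D3(BJ)/def2-SVP in the gas phase.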